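Start with what you can read off the drawing, the groups on and beside the reacting atoms: `C[C:10]1=[CH:6][CH:7]=[C:5](C)[CH2:8][S:4](=O)(=O)[CH2:3]1>>C[C:10](/[CH:6]=[CH:7]\[C:5](C)=[CH2:8])=[CH2:3].O=[S:4]=O`.

As drawn, from left to right, this step is a cheletropic loss of sulfur dioxide from a 2,7-dihydrothiepine 1,1-dioxide to a hexa-1,3,5-triene whose middle double bond is cis along the chain.

What sits on S4? Two oxygens, each drawn with a double bond, and the two methylene carbons C3 and C8. And what stands next to those methylene carbons? C10 beside C3 and C5 beside C8, each bearing a methyl group. Between C10 and C5 stand C6 and C7, each carrying one hydrogen. You are looking at `CC1=CC=C(C)CS(=O)(=O)C1`, a seven-membered ring of six carbons and one sulfur, with two carbon-carbon double bonds.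

What do you find on the product side? Two molecules: the triene `[CH2:3]=[C:10](C)/[CH:6]=[CH:7]\[C:5](=[CH2:8])C`, an open chain that runs C3, C10, C6, C7, C5, C8, with C3 and C8 as its methylene ends, and sulfur dioxide `O=[S:4]=O`, which is S4 with its two oxygens.

Which bonds are gone? C8-S4 breaks and C3-S4 breaks, one on each side of S4. Which bonds are new? C10-C3 rises to a double bond, C7-C6 rises to a double bond, and C8-C5 rises to a double bond. C6-C10 drops to a single bond, and C5-C7 drops to a single bond.

The two levels differ in how the energy is computed, not in the structures: the geometries are those of B3LYP-D3(BJ)/def2-SVP; reaction energies are differences between the separate, relaxed molecules of the two sides; all energies are electronic energies in the gas phase.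

At B3LYP/def2-SVP this step's reaction energy is 12.7 kcal/mol; at B3LYP-D3(BJ)/def2-SVP it is 21.7 kcal/mol: a shift of +9.0 kcal/mol.

For this class (137 counted steps), the median shift is +8.9 kcal/mol, with eight of ten between +8.4 kcal/mol and +9.9 kcal/mol; among those counted, this step lies inside that span.

For a further step in this class, the estimate of the reaction energy at B3LYP-D3(BJ)/def2-SVP is the value at B3LYP/def2-SVP plus 8.9 kcal/mol, give or take 1.0 kcal/mol, as far as that span reaches from the median; the margin is on the shift between the two levels alone, not on how accurate either level is.

Worked on this step, 12.7 kcal/mol plus 8.9 kcal/mol makes 21.6 kcal/mol; at B3LYP-D3(BJ)/def2-SVP the calculation gives 21.7 kcal/mol, 0.1 kcal/mol away, inside the margin.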